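A forecaster handed the structures would look first at what differs between the two sides of the drawing. Those two sides are `N#Cc1cccc([C:9](=[O:3])[CH2:4][C:5](=[O:7])[O-:8])c1>>N#Cc1cccc([C:9]([O-:3])=[CH2:4])c1.[C:5](=[O:7])=[O:8]`. The step drawn here, read from left to right, is a loss of carbon dioxide from a beta-keto carboxylate.

The drawing can be read atom by atom. On the left, C9 stands on a ring that also bears a cyano group in the meta position. C9 holds O3 and is joined to the methylene carbon C4, and C4 is joined to the carboxylate carbon C5, which holds O7 and O8. On the right, C5 has left with both of its oxygens as carbon dioxide. C5-C4 breaks, C4-C9 rises to a double bond, O8-C5 rises to a double bond, and C9-O3 drops to a single bond, with the negative charge now drawn on O3.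

The forecaster reasoned that the electron pair left on C4 should fold into the ketone. It reasoned, mistakenly, that the ring should spread the charge of the enolate and so lower the cost of building it; that charge is shared by O3 and C4 and cannot spread by resonance into a ring on C9. The forecaster judged that the meta cyano group should help by induction alone. The forecaster argued that the carboxylate should have to shed part of its solvation as the charge relocates, and that this should give the step a real barrier. The forecaster pictured the breaking bond as stretched but still unsevered, since the enolate should be incomplete at the saddle point and the carbon dioxide fragment should still be bent. The forecaster concluded that the saddle point should sit in the middle of the path, since the new double bond should be only partly developed and the reaction only moderately favourable.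

How high is the step? What follows is electronic energy at ωB97M-V/def2-TZVP on geometries from B3LYP-D3(BJ)/ma-def2-SVP (with p functions on hydrogen) in a conductor-like polarizable continuum model of water, with each barrier counted from the reactant at its lowest located minimum, wherever nothing else is named; the geometries were optimised in that medium too. The climb from the reactant is a barrier that comes to 22.2 kcal/mol above the reactant at its lowest located minimum, in electronic energy at ωB97M-V/def2-TZVP//B3LYP-D3(BJ)/ma-def2-SVP (with p functions on hydrogen) in a conductor-like polarizable continuum model of water. The blind forecast of 22.0 kcal/mol for the barrier in electronic energy above the reactant at its lowest located minimum at ωB97M-V/def2-TZVP//B3LYP-D3(BJ)/ma-def2-SVP (with p functions on hydrogen) in a conductor-like polarizable continuum model of water came out 0.2 kcal/mol too low, which counts as a hit. Between the two sides of the drawing stands a reaction energy that comes to 21.6 kcal/mol between the separate, relaxed molecules of the two sides, in electronic energy at ωB97M-V/def2-TZVP//B3LYP-D3(BJ)/ma-def2-SVP (with p functions on hydrogen) in a conductor-like polarizable continuum model of water. The guess of a moderately favourable reaction does not hold in electronic energy at this level, where the step is uphill. The path runs in one stage.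

The next question is the geometry of the bond that breaks. The optimised structures have C5-C4 at 1.56 Å at the reactant end of the path and C5-C4 at 2.49 Å at the transition state. The forecast of 2.10 Å for C5-C4 came out 0.39 Å too short.

How far have the electrons moved by that point? Here the charges are IAO charges and the bond orders are of Wiberg's kind, in the IAO basis, at B3LYP-D3(BJ)/ma-def2-SVP (with p functions on hydrogen). Across the breaking bond the calculation sets 0.52 e on C5 at the reactant end of the path beside 0.66 e on C5 at the transition state. Its other end has -0.37 e on C4 at the reactant end of the path beside -0.52 e on C4 at the transition state. The saddle point itself has a C5-C4 bond order of 0.16, and C5-C4 has made 83% of its change in bond order. On the ketone side the structure carries a C4-C9 bond order of 1.47 and a C9-O3 bond order of 1.41. The departing fragment carries an O8-C5 bond order of 1.84 and a C5-O7 bond order of 1.84. As for the place of the saddle point on the path, the blind forecast that the transition state would be central does not hold: the saddle point is late.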